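How does this sulfoxide come apart, and how high is the barrier of that step?

Let us take it from the structures, beginning with what sits on and next to the reacting atoms in `C[S@:1](=[O:8])[CH2:3][CH2:7]c1cccc(Cl)c1>>C[S:1][OH:8].Clc1cccc([CH:7]=[CH2:3])c1`. The step drawn here, read from left to right, is a sulfoxide syn elimination.

The reactant, `C[S@:1](=[O:8])[CH2:3][CH2:7]c1cccc(Cl)c1`, has a sulfur, S1, that is a stereocentre as drawn. S1 carries three groups: a methyl group, the oxygen O8 and the methylene carbon C3. C3 bears two hydrogens and is joined to a second carbon, C7. C7 is a benzylic carbon: it bears two hydrogens, one of them named H7, and the aromatic ring. That ring carries a chlorine meta to the ring carbon joined to C7.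

Read along the reacting atoms and you pass from O8 to S1, from S1 to C3, from C3 to C7 and from C7 to H7. The two ends of that chain, O8 and H7, are the atoms that become bonded. The H7-C7 bond breaks and the new H7-O8 bond forms, which passes H7 from carbon to oxygen. The C3-S1 bond breaks as well, S1-O8 drops to a single bond, and C7-C3 rises to a double bond. No bond to the methyl group or to the chlorine changes.

One reactant gives two products. In `C[S:1][OH:8]`, a sulfenic acid, S1 bears the methyl group and O8, and O8 bears the former H7. In `[CH2:3]=[CH:7]c1cccc(Cl)c1`, a styrene, C7 now bears the ring, one hydrogen and C3, which has become a terminal methylene.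

Electronic energies in the gas phase, barriers from the reactant at its lowest located minimum; both levels on geometries from B3LYP-D3(BJ)/def2-SVP. This step's barrier is 23.5 kcal/mol at B3LYP-D3(BJ)/def2-SVP and 33.8 kcal/mol at ωB97M-V/def2-TZVP: it moves by +10.3 kcal/mol. Of its class 35 steps are computed alike: for them that move has a median of +12.0 kcal/mol, and eight of ten lie between +10.6 kcal/mol and +13.9 kcal/mol: this step lies under the lower end of that span. The barrier at B3LYP-D3(BJ)/def2-SVP with the class's median added came within 1.9 kcal/mol of the barrier at ωB97M-V/def2-TZVP in eight of ten or more of these steps: allow for as much on a next step of the class. On this step itself 23.5 kcal/mol with the median added gives 35.5 kcal/mol, 1.7 kcal/mol from the 33.8 kcal/mol at ωB97M-V/def2-TZVP: within that allowance; the allowance is the longer of the span's two sides, so a step beyond the span's nearer end can still lie within the allowance; taken as it is, the barrier at B3LYP-D3(BJ)/def2-SVP misses that at ωB97M-V/def2-TZVP by 10.3 kcal/mol; this step is one of the 35 steps counted.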